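Which bonds change in this step, how far have they come at the transition state, and how high is the barrier?

In `COC(=O)[C:2](/[CH:3]=[CH:7]\[CH:5]=[CH2:11])=[CH:1]/[CH:4]=[CH2:10]>>COC(=O)[C:2]1=[CH:3]/[CH:7]=[CH:5]\[CH2:11][CH2:10]/[CH:4]=[CH:1]\1`, C11-C10 has to form between the two methylene ends of the chain, and no bond breaks. Along the chain, C5-C7, C3-C2 and C1-C4 each rise to a double bond, while C11-C5, C7-C3, C2-C1 and C4-C10 each drop to a single bond. The product `COC(=O)[C:2]1=[CH:3]/[CH:7]=[CH:5]\[CH2:11][CH2:10]/[CH:4]=[CH:1]\1` holds an eight-membered ring. The ester group stands on C2, which is bonded to C1 and C3, and neither C10 nor C11 bears any group beyond hydrogen.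

As drawn, from left to right, this step is an 8 pi electrocyclic ring closure of an octatetraene. The overall barrier would be counted from the lowest conformer of the tetraene; the reactant end of the computed path is a coiled form of the chain that lies above that conformer, so a height counted from that end is smaller and is not the overall barrier of the reaction.

How far apart are the two methylene ends at the saddle point? The optimised structure has C11-C10 at 2.36 Å at the transition state, to be set beside C11-C10 at 1.53 Å at the product end of the path.

To follow the electrons through the chain, a measure of bonding is needed: the bond orders are of Wiberg's kind, in the IAO basis and the charges are IAO charges, at B3LYP-D3(BJ)/def2-SVP. How far has the new bond come? C11-C10 has made 25% of its change in bond order at the transition state, and the saddle point has C11-C10 with a bond order of 0.28.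

What has happened along the chain at that point? Among the bonds drawn double in the reactant, the calculation shows C11-C5 with a bond order of 1.57 and C4-C10 with a bond order of 1.55. Among those drawn single, it shows C5-C7 with a bond order of 1.32 and C1-C4 with a bond order of 1.34. Around the atom that carries the ester group, the structure has C2-C1 with a bond order of 1.45 and C3-C2 with a bond order of 1.28. Where then does the saddle point lie between the two ends? The transition state is early.

Does one methylene end give electrons to the other? The calculation places -0.26 e on C11 at the reactant end of the path and -0.25 e on C11 at the transition state. For the partner atom it has -0.24 e on C10 at the reactant end of the path and -0.23 e on C10 at the transition state.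

Now the height of the climb. What follows is free energy (harmonic, 1 M) at ωB97M-V/def2-TZVP on geometries from B3LYP-D3(BJ)/def2-SVP in the gas phase, with each barrier counted from the minimum at the reactant end of the path, wherever nothing else is named. With the saddle point and the minima on both sides kept as optimised at B3LYP-D3(BJ)/def2-SVP, the barrier in free energy (harmonic, 1 M) above the minimum at the reactant end of the path in the gas phase comes to 3.7 kcal/mol at B3LYP-D3(BJ)/def2-SVP, 3.3 kcal/mol at B3LYP-D3(BJ)/6-31G(d), 6.5 kcal/mol at M06-2X/6-311+G(d,p), 3.0 kcal/mol at PBE0-D3(BJ)/def2-TZVP and 7.8 kcal/mol at ωB97M-V/def2-TZVP.

Does a polar continuum change the height? The barrier, counted from the reactant at its lowest located minimum, moves by 0.4 kcal/mol on the way from the gas phase into the SMD (solvation model based on density) continuum model of acetonitrile, at B3LYP-D3(BJ)/def2-SVP, in electronic energy: the two values count as about the same.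

Where does the step end? The closed ring stands at a -23.0 kcal/mol reaction energy in free energy (harmonic, 1 M) between the minima at the two ends of the path at ωB97M-V/def2-TZVP//B3LYP-D3(BJ)/def2-SVP in the gas phase.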